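All the forecaster could see was the drawing of the reaction, the bonds that change, the level, the medium and what was asked; it saw no number from the calculation. The reaction as drawn is `NC[N:9]=[O:2].C[CH:1](C)C>>C[C:1](C)(C)[N:9](CN)[OH:2]`. Partner A is `C[CH:1](C)C`, which bears C1 and H1, and partner B is `NC[N:9]=[O:2]`, which bears O2 and N9.

Partner A is a plain alkane: C1 carries three methyl groups and one hydrogen, H1. Partner B has a nitroso group, with N9 double-bonded to O2, and N9 is attached to a methylene carbon that bears an amino group. Reading across the arrow, C1-N9 forms, H1-O2 forms, C1-H1 breaks and N9-O2 drops to a single bond.

The forecaster pictured all of this as one event through a ring of four atoms made of C1, H1, O2 and N9. It reasoned that putting an unactivated carbon-hydrogen bond across a double bond this way would be costly. It argued that the moving hydrogen would be forced into a bent arrangement. It also reasoned that the two new bonds could not both form along favourable orbital directions at once. The forecaster expected some relief from the polarity of the nitroso group. Hydrogen should move toward oxygen with hydride-like character, and C1 should develop cationic character that its three methyl groups would support. The aminomethyl group on N9 should make that nitrogen a somewhat poorer electrophile and should add slightly to the cost. The forecaster judged the barrier by balancing the cost of the four-center geometry against the polar help and the tertiary carbon.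

For the geometry, the forecaster expected C1-H1 to be strongly stretched with the hydrogen still short of full transfer. The new C1-N9 bond should still be long, since nitrogen attack at a tertiary carbon would trail the hydrogen shift. The forecaster pictured bond breaking and bond making in balance and concluded that the transition state would be central.

Now the calculation. The path has a single stage, and the saddle point has a single imaginary frequency of 1875i cm-1. C1-H1 makes up 52% of the stretching of the three forming and breaking bonds in the imaginary mode, H1-O2 makes up 48% of the stretching of the three forming and breaking bonds in the imaginary mode, and C1-N9 makes up 0% of the stretching of the three forming and breaking bonds in the imaginary mode.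

Start with the bond that is lost. The distance runs from C1-H1 at 1.11 Å at the reactant end of the path to C1-H1 at 1.55 Å at the transition state. The forecast of 1.40 Å for C1-H1 came out 0.15 Å too short.

The new carbon-nitrogen bond comes next. The optimised structures give C1-N9 at 1.49 Å at the product end of the path and C1-N9 at 2.17 Å at the transition state. The forecast of 2.05 Å for C1-N9 came out 0.12 Å too short, which counts as a hit. On the oxygen side the saddle point has H1-O2 at 1.31 Å, and the final structure has H1-O2 at 0.97 Å at the product end of the path.

Distances alone leave open how much bonding is present, so bond orders are the next thing to look at. For these and for the charges, by bond order is meant the Wiberg bond order in the IAO basis, by charge the IAO charge, at B3LYP-D3(BJ)/def2-SVP. The two new contacts show a bond order of 0.40 for C1-N9 at the transition state and a bond order of 0.24 for H1-O2. The bond being broken shows a bond order of 0.14 for C1-H1. The nitrogen-oxygen bond shows a bond order of 1.03 for N9-O2. Put as progress, C1-H1 has made 85% of its change in bond order, and C1-N9 has made 41% of its change in bond order. On the oxygen side, H1-O2 has made 28% of its change in bond order. By this measure bond breaking runs ahead of bond making, whereas the forecaster had pictured the two in balance. The three forming and breaking bonds have made 51% of their change in bond order on average. On the overall position of the saddle point, the blind forecast that the transition state would be central holds: this is a central transition state.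

A chemist then asks where the electrons have gone. Partner A has given up 0.49 e of charge at the transition state, and partner B has taken up 0.49 e of charge at the transition state. For the moving hydrogen the calculation has 0.10 e on H1 at the reactant end of the path, then 0.36 e on H1 at the transition state. The hydrogen grows more positive, so the forecaster's guess that it would move with hydride-like character does not hold. At the oxygen the values are -0.24 e on O2 at the reactant end of the path, then -0.56 e on O2 at the transition state.

Now the energies. Unless something else is named, an energy here is an electronic energy at M06-2X/def2-TZVP on geometries from B3LYP-D3(BJ)/def2-SVP in the gas phase, and a barrier is counted from the separated molecules. The frontier orbitals place the HOMO of partner A at -8.7 eV at B3LYP-D3(BJ)/def2-SVP and the LUMO of partner B at -2.4 eV at B3LYP-D3(BJ)/def2-SVP. The gap from the HOMO of partner B to the LUMO of partner A at B3LYP-D3(BJ)/def2-SVP, 7.3 eV, is larger than the gap from the HOMO of partner A to the LUMO of partner B at B3LYP-D3(BJ)/def2-SVP, 6.4 eV.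

Next is the price of getting both molecules into shape. The electronic distortion energy of partner B at B3LYP-D3(BJ)/def2-SVP in the gas phase, 28.6 kcal/mol, is smaller than that of partner A, 52.7 kcal/mol. Once they are in that shape, the calculation has an electronic interaction energy of -3.2 kcal/mol between the two distorted partners at the transition state at B3LYP-D3(BJ)/def2-SVP in the gas phase.

That leaves the height of the climb itself. One figure for it is a barrier of 78.2 kcal/mol in electronic energy above the separated molecules at B3LYP-D3(BJ)/def2-SVP in the gas phase. The other is a barrier of 82.6 kcal/mol in electronic energy above the separated molecules at M06-2X/def2-TZVP//B3LYP-D3(BJ)/def2-SVP in the gas phase. The blind forecast of 42.0 kcal/mol for the barrier in electronic energy above the separated molecules at M06-2X/def2-TZVP//B3LYP-D3(BJ)/def2-SVP in the gas phase came out 40.6 kcal/mol too low.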